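`C=[C:1]([C:6](=O)[C:5](=C)C)[C:8](C)=O`

The bonds that change are C8-C5, C6-C5, C8-C1 and C6-C1, and they belong to this reaction: `C=[C:1]([C:6](=O)[C:5](=C)C)[C:8](C)=O>>C=[C:5](C)[C:8](C)=O.C=[C:1]=[C:6]=O`. C8-C5 is the new bond. C6-C5 breaks and C8-C1 breaks. C6-C1, drawn as a single bond in the reactant, rises to a double bond in the product `C=C=C=O`.

Before trusting any account of this, one has to read the atoms off the drawing. In `C=[C:5](C)[C:6](=O)[C:1](=C)[C:8](C)=O`, C1 carries a methylene group, the acetyl carbon C8 and the ketone carbon C6. C6 also carries C5, and C5 bears a methylene group and a methyl group. C5 and C8 are unbonded in the reactant, with C6 and C1 standing between them. In `C=[C:5](C)[C:8](C)=O` they are bonded, and C8 keeps its methyl group and its oxygen. The other product is a chain of a methylene carbon, C1, C6 and oxygen. So C5 has to exchange C6 for C8 as its partner. The reacting atoms C5, C6, C1 and C8 form a ring of four atoms at the transition state.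

The drawing leaves three things open. How high is the barrier to this exchange? Where on the path does the transition state lie? And do these bonds change together or one after the other?

Before any number can be weighed, its terms have to be fixed. Barriers are counted from the minimum at the reactant end of the path; unless something else is named they are given in electronic energy, in the gas phase, at B3LYP-D3(BJ)/def2-SVP. The bond orders are of Wiberg's kind, in the IAO basis.

What has to be known on the way is where three pairs of atoms stand: C8 and C5, C6 and C5, C8 and C1, each pair with its bond order. In the calculation, at 25% of the stretch of the path in which the bonds change the electronic energy at B3LYP-D3(BJ)/def2-SVP in the gas phase is 59.7 kcal/mol above the minimum at the reactant end of the path, with C8-C5 at 2.17 Å (bond order 0.16), C6-C5 at 1.90 Å (0.65), C8-C1 at 1.54 Å (0.90).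

The next thing to look at is the top of the path. How high does it stand? The climb comes out as a barrier of 83.1 kcal/mol in electronic energy above the minimum at the reactant end of the path at B3LYP-D3(BJ)/def2-SVP in the gas phase. Beside it stands a barrier of 86.3 kcal/mol in electronic energy above the minimum at the reactant end of the path at ωB97M-V/def2-TZVP//B3LYP-D3(BJ)/def2-SVP in the gas phase. And where is that top, measured by the bond changes? The transition state lies at 48% of the stretch of the path in which the bonds change, and judged by how far the bond changes have come, the transition state is central.

Sequence is the next thing to ask about. Do the bonds move in separate stages, or in a single one? Along the path the bonds change in one stage. Which of them moves in turn? Along the path C6-C5 changes before C8-C1, and along the path C8-C5 changes before C8-C1. Each bond can be pinned to a place on the path as well: C6-C5 reaches half of its change at 33% of the stretch of the path in which the bonds change, C8-C5 reaches half of its change at 45% of that stretch, and C8-C1 reaches half of its change at 72% of that stretch. And how do the new bond and the breaking C8-C1 stand against each other at the top? At the transition state, C8-C5 is further along than C8-C1.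

There remains the far side of the top. How much is left of C6-C5 and C8-C1 there, and how much of a bond is C8-C5? On the computed path, at 99% of the stretch of the path in which the bonds change the electronic energy at B3LYP-D3(BJ)/def2-SVP in the gas phase is 51.2 kcal/mol above the minimum at the reactant end of the path, with C8-C5 at 1.53 Å (bond order 0.96), C6-C5 at 2.81 Å (0.01), C8-C1 at 2.30 Å (0.12). The point at 99% of that stretch is not the path's end: its energy stands 12.9 kcal/mol above the minimum at the product end of the path. The step carries a reaction energy in electronic energy between the minima at the two ends of the path at B3LYP-D3(BJ)/def2-SVP in the gas phase that comes to 38.3 kcal/mol.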